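How does this lactone shed carbon dioxide, and what does it take to reach each of the two dienes?

Let us begin with the drawing, before any energy. The reactant of the first path is `O=[C:5]1[CH2:7][CH:4]=[CH:8][C@H:1](c2ccccc2Cl)[O:9]1`, a six-membered ring with the atoms O9, C5, C7, C4, C8 and C1 in that order. C5 is the carbonyl carbon of the ester group, and it carries the ring oxygen O9 on one side and the methylene carbon C7 on the other. C4 and C8 are joined by the ring's double bond. C1 closes the ring back to O9; it is a stereocentre, and it bears one hydrogen and the ortho-chlorophenyl group. So the aryl group sits right on a reacting atom, next to the oxygen that has to leave. The reactant of the second path, `O=[C:5]1[CH2:7][CH:4]=[CH:8][C@@H:1](c2ccccc2Cl)[O:9]1`, has the same connections and the opposite configuration at C1. The two drawings are mirror images, and either enantiomer can take either path.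

Now look at what has to happen. C7-C5 breaks and C1-O9 breaks, and O9-C5 rises to a double bond, so C5 departs with its two oxygens as carbon dioxide. What stays behind is the chain C1, C8, C4, C7, a diene with the aryl group on C1. C7-C4 rises to a double bond, C8-C1 rises to a double bond, and C4-C8 drops to a single bond.

Both paths change the same bonds, so the fork lies in the name of the alkene. The E-alkene path is `O=[C:5]1[CH2:7][CH:4]=[CH:8][C@H:1](c2ccccc2Cl)[O:9]1>>O=[C:5]=[O:9].Clc1ccccc1/[CH:1]=[CH:8]/[CH:4]=[CH2:7]`, and the Z-alkene path is `O=[C:5]1[CH2:7][CH:4]=[CH:8][C@@H:1](c2ccccc2Cl)[O:9]1>>O=[C:5]=[O:9].Clc1ccccc1/[CH:1]=[CH:8]\[CH:4]=[CH2:7]`. On the E-alkene path the aryl group and C4 end up on opposite sides of the new double bond between C1 and C8. On the Z-alkene path they end up on the same side.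

The forecaster pictured a boat-shaped transition state for both paths. It reasoned that the aryl group would lie on the outer flank of the ring on the E-alkene path. The forecaster thought that the Z-alkene path would push the aryl group into the inner position against the inward hydrogen on C7 and against C5 with its oxygen. The ortho chlorine should make the aryl group effectively broader, and that should add to the cost of the inner position. The forecaster argued that the Z transition state would already carry something of its cis product. The forecaster reasoned that the E-alkene path would relax toward a planar conjugated diene. The forecaster expected that the E-alkene transition state would lie below the other. It reasoned that the size of the gap would come from the penalty of the inner position plus the width of the chlorine.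

Energies are given in electronic energy at ωB97M-V/def2-TZVP//B3LYP-D3(BJ)/def2-SVP in the gas phase, unless something else is named, and a barrier is counted from the reactant at its lowest located minimum. On the order of the two barriers, the blind forecast that the E-alkene path would have the lower barrier holds: the barrier in electronic energy above the reactant at its lowest located minimum at ωB97M-V/def2-TZVP//B3LYP-D3(BJ)/def2-SVP in the gas phase on the Z-alkene path, 48.8 kcal/mol, is higher than that on the E-alkene path, 39.6 kcal/mol. The blind forecast of 4.0 kcal/mol for the gap by which the E-alkene path would lie below the other, both barriers taken in electronic energy above the reactant at its lowest located minimum at ωB97M-V/def2-TZVP//B3LYP-D3(BJ)/def2-SVP in the gas phase, came out 5.2 kcal/mol too small.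

The E-alkene path is favoured over the Z-alkene path, of the paths computed. As a single figure, the barrier in electronic energy above the reactant at its lowest located minimum at ωB97M-V/def2-TZVP//B3LYP-D3(BJ)/def2-SVP in the gas phase of the Z-alkene path lies 9.2 kcal/mol above that of the E-alkene path.

Next take the end of each path, once carbon dioxide and the diene have parted. The reaction energy in electronic energy between the separate, relaxed molecules of the two sides at ωB97M-V/def2-TZVP//B3LYP-D3(BJ)/def2-SVP in the gas phase on the Z-alkene path, 1.0 kcal/mol, is higher than that on the E-alkene path, -0.3 kcal/mol.

Now go back to the transition states themselves and ask how the two breaking bonds share the work. By bond order is meant the Wiberg bond order in the IAO basis, at B3LYP-D3(BJ)/def2-SVP. The transition state is central in both paths. C1-O9 is further along than C7-C5 at the E-alkene transition state, and C1-O9 is further along than C7-C5 at the Z-alkene transition state. Set side by side, the two paths are about the same in the C7-C5 distance, the C1-O9 distance, the mean share of their change in bond order that the two breaking bonds have made and the synchronicity, all at the transition state.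

One last pair of barriers stands beside the first. The barrier in electronic energy above the reactant at its lowest located minimum at B3LYP-D3(BJ)/def2-SVP in the gas phase on the Z-alkene path, 41.1 kcal/mol, is higher than that on the E-alkene path, 32.6 kcal/mol.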